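Here is today's step, drawn with its labels: `COC(=O)[C:1]#[N+:5][N-:4]C.CCOC(=O)C[C:6]#[CH:9]>>CCOC(=O)C[c:6]1[n:4](C)[n:5][c:1](C(=O)OC)[cH:9]1`.

The forecaster reasoned at once that the ester group on C1 should withdraw electron density from the dipole and lower its vacant orbital. Before we follow that thought any further, let us fix the names. The step drawn here, read from left to right, is a 1,3-dipolar cycloaddition of a nitrile imine to an alkyne. Partner A is `C[N-:4][N+:5]#[C:1]C(=O)OC`, which bears C1, N4 and N5, and partner B is `[CH:9]#[C:6]CC(=O)OCC`, which bears C6 and C9.

Now read the drawing with me. C1 carries the ester group, N4 carries the methyl group, and N5 stands between them. On the other molecule, C9 is the terminal carbon with its hydrogen, and C6 carries the methylene group that leads to a second ester group. Which bonds must form? C1-C9 and N4-C6, and with these two a ring of five atoms closes.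

What can you reason from the structures alone? The forecaster judged the alkyne to be essentially unactivated, with its ester group remote behind the methylene spacer. It reasoned that the main flow of electrons should run from the filled orbital of the alkyne into the empty orbital of the dipole, and that this empty orbital should have its largest lobe on C1. The forecaster argued that C9 would be the more accessible end, so C1-C9 should be the shorter bond at the transition state, while N4-C6 should stay longer.

And the energy? The forecaster reasoned that closing this ring should release a great deal of energy. From this it concluded that the transition state should be early, with long forming bonds. It expected the ester group on the dipole to hold the barrier toward the bottom of the range it judged normal for a dipole meeting a terminal alkyne.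

So much for reasoning at the blackboard. Let us now go to the calculation, and take the geometry to begin with. The optimised saddle point has C1-C9 measuring 2.24 Å at the transition state. The forecast of 2.22 Å for C1-C9 is 0.02 Å shorter than the calculated value and counts as a hit. Then the other forming bond: the same structure has N4-C6 measuring 2.61 Å; the forecast of 2.38 Å for N4-C6 is 0.23 Å shorter than the calculated value. For comparison, the finished ring has C1-C9 measuring 1.42 Å at the product end of the path and N4-C6 measuring 1.37 Å.

Now you need a convention for the energies: unless something else is named, an energy here is an electronic energy at ωB97M-V/def2-TZVP on geometries from B3LYP-D3(BJ)/def2-SVP in the gas phase and a barrier is counted from the separated molecules. What does the whole step amount to? In the calculation you find a reaction energy that comes to -118.2 kcal/mol in electronic energy between the separate, relaxed molecules of the two sides at ωB97M-V/def2-TZVP//B3LYP-D3(BJ)/def2-SVP in the gas phase. And how high is the climb on the way there? One set of structures, the saddle point and the minima on both sides as optimised at B3LYP-D3(BJ)/def2-SVP, gives a barrier in electronic energy above the separated molecules in the gas phase of 6.8 kcal/mol at B3LYP/6-31G(d), 2.6 kcal/mol at ωB97X-D/def2-SVP and 5.0 kcal/mol at ωB97M-V/def2-TZVP. The blind forecast of 11.5 kcal/mol for the barrier in electronic energy above the separated molecules at ωB97M-V/def2-TZVP//B3LYP-D3(BJ)/def2-SVP in the gas phase lies 6.5 kcal/mol over the calculated value.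

What does that climb ask of each partner? The electronic distortion energy of partner A at B3LYP-D3(BJ)/def2-SVP in the gas phase, 11.1 kcal/mol, is larger than that of partner B, 3.8 kcal/mol. Set against this stands an electronic interaction energy of -16.3 kcal/mol between the two distorted partners at the transition state at B3LYP-D3(BJ)/def2-SVP in the gas phase.

How far have the bonds come at the saddle point? One more convention first: by bond order is meant the Wiberg bond order in the IAO basis, by charge the IAO charge, at B3LYP-D3(BJ)/def2-SVP. For the two forming bonds you find C1-C9 with a bond order of 0.24 at the transition state and N4-C6 with a bond order of 0.13. In terms of the distance covered, C1-C9 has covered 18% of the way to its product bond order, and N4-C6 has covered 10% of the way to its product bond order. On average the two forming bonds stand at 14% of their change in bond order. Among the bonds that the partners bring along, the same structure has N5-N4 with a bond order of 1.54, C1-N5 with a bond order of 1.96 and C9-C6 with a bond order of 2.65. And the course of the change? Along the path the bonds change in one stage, and along the path C1-C9 changes before N4-C6. That leaves one question, the position of the saddle point on the path: the blind forecast that the transition state would be early holds: this is an early transition state.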